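`CC[C:2](CC)=[O+:5][O-:1]`

Two ethyl groups sit on C2 in the step drawn as `CC[C:2](CC)=[O+:5][O-:1]>>CC[C:2]1(CC)[O:5][O:1]1`. As drawn, from left to right, this step is a closure of a carbonyl oxide to a dioxirane. On the reactant side, C2 carries those groups and a double bond to O5; O5 bears a formal positive charge, and O1, bonded to O5 alone, bears a formal negative charge. The molecule is an open chain at these three atoms, with O5 in the middle. The product is neutral, with no formal charge on any atom, and holds a three-membered ring. That ring consists of C2, O5 and O1. The new bond is C2-O1, and it closes the ring. No bond is lost outright, and C2-O5 drops to a single bond. Each ethyl group joins C2 through its methylene carbon, and C2 bears no hydrogen. O1 and O5 carry no further substituent. The comparison is of electronic energies in the gas phase; each reaction energy is taken between the reactant and the product, each at its lowest located minimum; the two levels differ in how the energy is computed, not in the structures: the geometries are those of B3LYP-D3(BJ)/def2-SVP. The reaction energy of this step is -24.5 kcal/mol at M06-2X/def2-TZVP, -23.2 kcal/mol at ωB97M-V/def2-TZVP: a shift of +1.3 kcal/mol. For this class (32 counted steps), shifts run from +1.0 kcal/mol to +1.4 kcal/mol in eight cases of ten, with a median of +1.3 kcal/mol; among those counted, this step lies inside that span. For a further step of this class, add 1.3 kcal/mol to the value at M06-2X/def2-TZVP, and the result estimates that step's reaction energy at ωB97M-V/def2-TZVP, give or take 0.3 kcal/mol (how far that span reaches from its median); what the margin covers is the shift's spread among the counted steps, not the error of either level. Worked on this step, -24.5 kcal/mol plus 1.3 kcal/mol makes -23.2 kcal/mol: the value at ωB97M-V/def2-TZVP, to the tenth; the rule aside, 1.3 kcal/mol separates the value at M06-2X/def2-TZVP from the value at ωB97M-V/def2-TZVP.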